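Question: which bonds change, and between which labelled atoms, in `CCOC(=O)C[N+:7]([B-:4](F)(F)[CH2:8][CH:5]=[CH2:3])=[CH2:6]>>CCOC(=O)C[N:7]([B:4](F)F)[CH2:6][CH2:3][CH:5]=[CH2:8]`?

As drawn, from left to right, this step is a transfer of the allyl group from boron to the imine carbon within the adduct of an allylborane with an imine, over a ring of six, giving an aminoborane.

B4 carries two fluorine atoms and an allyl chain, bound through its methylene end C8. Along that chain stands C5, which bears one hydrogen, and then the methylene end C3, joined to C5 by a double bond. N7, the neighbour of B4, bears a formal positive charge, and B4 bears a formal negative charge. The third substituent on N7 is a methylene group that carries the ethyl ester group. C6 is a methylene end with two hydrogens, double-bonded to N7. In the product, B4 has three neighbours, the two fluorine atoms and N7, and neither B4 nor N7 has a formal charge. N7 now carries a chain of four carbons running C6, C3, C5, C8, beside the methylene group with the ester. The new bond C3-C6 forms, joining the methylene end of the allyl chain to the imine carbon, and C8-B4 breaks. C5-C8 rises to a double bond, C3-C5 drops to a single bond, and N7-C6 drops to a single bond.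

Every structure stays as optimised in the gas phase; a solvent model changes the energy alone; as its zero a barrier has the reactant at its lowest located minimum; barriers are told in electronic energy, at B3LYP-D3(BJ)/def2-SVP.

This step's barrier stands at 10.4 kcal/mol in the gas phase and at 11.1 kcal/mol in a conductor-like polarizable continuum model of acetonitrile; that makes a shift of +0.7 kcal/mol.

Taking the 81 counted steps of the class together, eight of ten shifts lie from +0.9 kcal/mol to +3.2 kcal/mol, around a median of +2.1 kcal/mol; this step belongs to those counted and lies below that span.

Turning to a further step of this class, add 2.1 kcal/mol to its barrier in the gas phase to estimate the one in the conductor-like model of acetonitrile, the margin being 1.2 kcal/mol, the farthest that the span runs from its median; that margin is on the change of medium alone; more than half of the median shift is margin here (1.2 kcal/mol of 2.1 kcal/mol): the direction carries to a further step, the size much less so.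

Taking this step as the case, 10.4 kcal/mol plus 2.1 kcal/mol is 12.5 kcal/mol, and the calculation in the conductor-like model of acetonitrile has 11.1 kcal/mol, a distance of 1.4 kcal/mol, outside the margin; with nothing added the gap would be 0.7 kcal/mol: on this step the rule does worse than leaving the barrier as it is. The path computed for this step runs through the boat saddle point.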